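A ketone group and a carbon bearing both a hydroxyl group and a hydroperoxy group stand next to each other in the step `C[C:8](=[O:9])[C:3](C)(O)[O:6]O>>C[C:8]1([O:6]O)[O:9][C:3]1(C)O`. Two carbon-oxygen bonds form, a carbon-oxygen bond breaks and a carbon-oxygen double bond becomes a single bond: this pattern the step shares with the other members of its class, steps that start from one molecule, all from two public data sets, all recomputed at one level. Membership goes by the changing bonds and by which of them share an atom, not by what else the molecule bears; the largest member has 10 non-hydrogen atoms.

What is the reactant? The molecule `C[C:8](=[O:9])[C:3](C)(O)[O:6]O` has a chain of four carbons, with a methyl group at each end and C8 and C3 bonded to each other at its centre. C8 is the ketone carbon, and it holds O9 by a double bond. C3 is the neighbouring carbon, and it bears a methyl group, a hydroxyl group and the hydroperoxy group. O6 is the oxygen of that group attached to C3.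

Which bonds change? At C3, C3-O6 breaks and C3-O9 forms. At C8, C8-O6 forms and C8-O9 drops to a single bond.

What is new in the product? The molecule `C[C:3]1(O)[O:9][C:8]1(C)[O:6]O` contains a ring of three atoms, made of C8, O9 and C3, with O9 linking the two carbons. C8 now bears the hydroperoxy group and a methyl group, and C3 bears a hydroxyl group and a methyl group.

The two barriers are taken from the minimum at the reactant end of the path; one level serves throughout, B3LYP-D3(BJ)/def2-SVP in the gas phase, for geometries and harmonic frequencies too; in this class one molecule passes through the saddle point. Zero-point energy is what a molecule's vibrations keep at absolute zero; a barrier takes in its change from starting point to saddle point. This step's barrier is 44.3 kcal/mol in electronic energy and 43.3 kcal/mol with zero-point energy: a correction of -1.0 kcal/mol. -1.8 kcal/mol is the median correction over 65 of the class's steps, and -3.2 kcal/mol to -1.1 kcal/mol holds four in five of them; the step told here lies over that range. A margin of 1.4 kcal/mol around the electronic barrier less 1.8 kcal/mol took in at least four in five of these steps: keep it for a further step. The rule's answer for this step is 42.5 kcal/mol, the calculated barrier 43.3 kcal/mol; they part by 0.8 kcal/mol: inside the margin; the margin is the greater distance from the median to an end of the range, so a step past the end nearer the median may still fall inside it.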